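In `CO[C:6]1([O:7]C)[NH:3][CH:9]1N>>[H]/[N:3]=[C:6](\OC)[CH:9](N)[O:7]C`, C9-O7 forms. C9-N3 breaks, and C6-O7 breaks. The steps of its class are taken from two public data sets and computed anew: those in which the same pattern of bonds between the same elements forms, breaks and changes in order. The reactant `CO[C:6]1([O:7]C)[NH:3][CH:9]1N` is an aziridine, a ring of three atoms: the nitrogen N3 and the two carbons C6 and C9. N3 bears one hydrogen beyond its two ring bonds. C6 bears two methoxy groups, one attached through O7 and the other through an oxygen without a label. C9 bears one hydrogen and an amino group, whose nitrogen also has no label. O7 passes from C6 to C9, taking its methyl group along, and N3 leaves C9 and stays on C6. The link between C6 and C9 stays in place through the step, and so do the second methoxy group on C6, the amino group and hydrogen on C9, and the hydrogen on N3. No bond to hydrogen changes in the step, and no group beyond O7 changes its carbon. At the saddle point the reacting atoms C6, O7, C9 and N3 form a ring of four atoms. The product `[H]/[N:3]=[C:6](\OC)[CH:9](N)[O:7]C` is an open chain, an imidate. C6-N3 rises to a double bond, and C9 now bears O7 and its methyl group as a new methoxy group, next to the amino group on the same carbon. Geometries from B3LYP-D3(BJ)/def2-SVP; on them electronic energies in the gas phase, barriers from the minimum at the reactant end of the path. 30.4 kcal/mol at B3LYP/def2-SVP, 29.9 kcal/mol at B3LYP-D3(BJ)/def2-SVP: this step's barrier moves by -0.5 kcal/mol between the two. Of its class 143 steps are computed alike: for them that move has a median of -0.3 kcal/mol, and eight of ten lie between -1.0 kcal/mol and +0.3 kcal/mol: this step lies inside that span. A small median move, -0.3 kcal/mol: what counts on a next step of this class computed alike is the allowance, 0.7 kcal/mol around the barrier at B3LYP/def2-SVP with the median added: it held in eight of ten or more of these steps. For this step too the sum came within the allowance: 30.1 kcal/mol, 0.2 kcal/mol from its barrier at B3LYP-D3(BJ)/def2-SVP; taken as it is, the barrier at B3LYP/def2-SVP misses that at B3LYP-D3(BJ)/def2-SVP by 0.5 kcal/mol; this step is one of the 143 steps counted.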